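`O=[S:8]1(=O)[CH2:2][CH:9]=[CH:4][C@H:6]1Oc1ccccc1>>O=[S:8]=O.c1ccc(O/[CH:6]=[CH:4]/[CH:9]=[CH2:2])cc1`

`O=[S:8]1(=O)[CH2:2][CH:9]=[CH:4][C@H:6]1c1ccc(Br)cc1>>O=[S:8]=O.Brc1ccc(/[CH:6]=[CH:4]/[CH:9]=[CH2:2])cc1`

Read from left to right, both reactions drawn here are of one class: each is a cheletropic loss of sulfur dioxide from a 3-sulfolene to a diene.

The phenoxy member and the 4-bromophenyl member share one ring: a five-membered cyclic sulfone with one carbon-carbon double bond in it. Going round the ring by labels, S8 carries its two oxygens, C2 is a methylene, C9 and C4 are the two alkene carbons, and C6 is the ring carbon that joins back to S8 and carries one hydrogen and the varied group. Two bonds break, C2-S8 and C6-S8, in the same step, and the sulfur leaves the ring with both its oxygens. No bond forms between atoms that were apart. C2-C9 rises to a double bond, C4-C6 rises to a double bond, and C9-C4 drops to a single bond. The one group that differs sits on C6, directly on a reacting atom, at one end of a bond that breaks. In the phenoxy member it is a phenoxy group, joined to C6 through oxygen. In the 4-bromophenyl member it is a benzene ring joined to C6 through carbon, with bromine para to that link. The products are sulfur dioxide and an open-chain diene running C2, C9, C4, C6, with a methylene end at C2 and the group still on C6.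

Two barriers that lie 1.0 kcal/mol or less apart count as too close to call; a barrier means, for both members, the height above the reactant at its lowest located minimum; every barrier below is an electronic energy at B3LYP-D3(BJ)/def2-SVP; no structure is optimised anew in the solvent model: the geometries are the gas-phase ones.

The phenoxy member comes to a barrier of 12.2 kcal/mol in the gas phase, the 4-bromophenyl member to one of 15.7 kcal/mol; the gap is 3.5 kcal/mol, and the lower barrier is the phenoxy member's.

The barriers in a conductor-like polarizable continuum model of toluene are 12.7 kcal/mol for the phenoxy member and 16.2 kcal/mol for the 4-bromophenyl member: the phenoxy member has the lower barrier, by 3.5 kcal/mol.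

With the change of medium the phenoxy member's barrier moves by +0.5 kcal/mol and the 4-bromophenyl member's by +0.5 kcal/mol; the gap, the 4-bromophenyl member's barrier less the phenoxy member's, stays at +3.5 kcal/mol: unchanged to the tenth.

With 397 pairs of 293 reactions of this class counted, the median size of a barrier's move is 0.6 kcal/mol, that of a gap's move 0.4 kcal/mol; 0.8 kcal/mol or less is the move of eight gaps in ten; the order that is called in the gas phase, in 225 pairs, stands in the conductor-like model of toluene in 197, is turned round in none and is too close to call in 28; the count takes in this pair too.

As for a further pair of this class, what the gap is in the gas phase serves as the estimate in the conductor-like model of toluene, and eight of ten stay within 0.8 kcal/mol of that; a single barrier moves further, though by less than twice as much: 0.6 kcal/mol in the median against 0.4 kcal/mol; these numbers are on the change of medium alone, not on how true the continuum model is.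

Worked on this pair: a move of 0.0 kcal/mol, within the allowance of 0.8 kcal/mol; and the order stands: the lower barrier is the phenoxy member's in the gas phase and in the conductor-like model of toluene.

How often such an estimate holds was counted on some computed cases of the class; for further cases it may hold less often.

Outside that comparison, on the same geometries, the more reliable ωB97M-V/def2-TZVP gives gas-phase barriers of 26.3 kcal/mol for the phenoxy member and 29.4 kcal/mol for the 4-bromophenyl member.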